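`N#C[C:8]([CH:2]=[CH2:7])=[CH2:3].O=C(C(F)(F)F)[CH:4]=[CH2:5]`

Six carbons, C2, C3, C4, C5, C7 and C8, make up the ring in which the bonds change. The step is drawn as `N#C[C:8]([CH:2]=[CH2:7])=[CH2:3].O=C(C(F)(F)F)[CH:4]=[CH2:5]>>N#C[C:8]1=[CH:2][CH2:7][CH2:5][C@H:4](C(=O)C(F)(F)F)[CH2:3]1`. As drawn, from left to right, this step is a Diels-Alder reaction.

What are the two molecules on the left? The diene `[CH2:7]=[CH:2][C:8](=[CH2:3])C#N` is a chain of four carbons, C3, C8, C2 and C7, with double bonds at C8-C3 and C7-C2 and methylene ends at C3 and C7. Its cyano group stands on C8, one of the two inner carbons; C2, the other inner carbon, carries one hydrogen. The dienophile `[CH2:5]=[CH:4]C(=O)C(F)(F)F` has its double bond at C5-C4, with a methylene end at C5 and a trifluoroacetyl group on C4.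

What stands on the right? The product `N#C[C:8]1=[CH:2][CH2:7][CH2:5][C@H:4](C(=O)C(F)(F)F)[CH2:3]1` is one molecule, a ring of six carbons with one double bond in it. C4 is a stereocentre as drawn.

Which bonds are new? Two bonds form. C7-C5 forms between the two methylene ends, and C3-C4 forms between the remaining methylene end of the diene and the carbon that bears the trifluoroacetyl group.

What becomes of the double bonds? Of the bonds drawn on the left, none breaks. C8-C3 drops to a single bond, C7-C2 drops to a single bond, C5-C4 drops to a single bond, and C2-C8 rises to a double bond.

Both reaction energies are differences between the separate, relaxed molecules of the two sides, product side less reactant side; the level is B3LYP-D3(BJ)/def2-SVP in the gas phase, for geometries and harmonic frequencies too; the class is one in which two molecules become one; each species counts as an ideal gas at 1 atm, 298.15 K. This step has an electronic reaction energy of -48.0 kcal/mol; in free energy it stands at -28.9 kcal/mol: a correction of +19.1 kcal/mol. By itself the entropy term is +15.0 kcal/mol: of two molecules' translation and rotation only one molecule's is left in the product; the remaining +4.1 kcal/mol of the correction comes from zero-point energy and thermal enthalpy. Whatever the class, over 22,021 computed steps in which two molecules become one, the largest with 28 non-hydrogen atoms, the correction has a median of +18.1 kcal/mol, and four in five lie between +16.1 kcal/mol and +19.7 kcal/mol; a step of an unknown class can go by this: add 18.1 kcal/mol to its electronic reaction energy, give or take 2.0 kcal/mol. That count is mostly of cycloadditions, though, and a whole class of any kind can lie outside its margin, often at about 15 kcal/mol. Narrowed to this class (4,078 counted steps) the median correction is +18.9 kcal/mol and four in five fall between +17.3 kcal/mol and +19.7 kcal/mol; this step lies inside that range. The finer rule puts the reaction energy in free energy of a further step of the class at its electronic reaction energy plus 18.9 kcal/mol, margin 1.6 kcal/mol, as far as that range reaches from the median; the two margins come from how far the corrections scatter; the error of the level itself is in neither. This step by the coarser rule: -29.9 kcal/mol, against -28.9 kcal/mol from the calculation, a gap of 1.0 kcal/mol, inside that rule's margin of 2.0 kcal/mol. By the class's median, -48.0 kcal/mol plus 18.9 kcal/mol, the estimate for this step is -29.1 kcal/mol: a gap of 0.2 kcal/mol to the computed -28.9 kcal/mol, inside the class's margin of 1.6 kcal/mol; here the class's rule comes nearer.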